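The question is which bonds change in the step `[H]/N=[C:4](/[C:3](N(C)C)=[O:7])[CH2:5][CH3:6]>>[CH2:6]=[CH2:5].CN(C)[C:3]([OH:7])=[C:4]=N` and what barrier the calculation gives for it. Sorted by what happens to the bonds, this step stands with steps that start from one molecule, from two public data sets, recomputed alike, in which likewise a hydrogen-oxygen bond forms, a carbon-carbon bond breaks, a carbon-hydrogen bond breaks, two carbon-carbon single bonds become double bonds and a carbon-oxygen double bond becomes a single bond. The class takes in which changing bonds share an atom and leaves out all else in a structure; in size the members go up to 10 non-hydrogen atoms. C4 is an imine carbon: it bears a double bond to a nitrogen that carries one hydrogen, and its two other neighbours are the carbonyl carbon C3 and the methylene carbon C5 of an ethyl group. C3 carries the carbonyl oxygen O7 and a dimethylamino group, and the reactant is an amide with the imine carbon right next to its carbonyl group. The other end of the ethyl group is the methyl carbon C6, and one of its three hydrogens is H6. The reacting atoms are H6, C6, C5, C4, C3 and O7, and at the saddle point they form a ring of six atoms. C6-H6 breaks and O7-H6 forms. C5-C4 breaks, and C5-C6 rises to a double bond. C3-C4 rises to a double bond, and C3-O7 drops to a single bond. The products are ethene, made of C5 and C6, and a molecule in which C4 bears double bonds to both C3 and its nitrogen, while C3 bears the new hydroxyl group on O7 beside the dimethylamino group. Counted from the minimum at the reactant end of the path: electronic energies, gas phase, geometries from B3LYP-D3(BJ)/def2-SVP throughout. Between M06-2X/def2-TZVP and ωB97M-V/def2-TZVP this step's barrier moves by +2.6 kcal/mol: from 80.7 kcal/mol to 83.3 kcal/mol. For that change the class's median is +2.1 kcal/mol over 32 steps computed alike; eight of ten lie between +1.1 kcal/mol and +2.7 kcal/mol; this step lies inside that span. With the median of the class added, the barrier at M06-2X/def2-TZVP met the one at ωB97M-V/def2-TZVP within 1.0 kcal/mol in eight of ten or more of the counted steps; the same sum and allowance serve for a next step computed alike. With nothing added this step's barriers at M06-2X/def2-TZVP and at ωB97M-V/def2-TZVP lie 2.6 kcal/mol apart; the class's median added gives a sum of 82.8 kcal/mol, 0.5 kcal/mol away: within the allowance. This step is one of the 32 steps counted.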